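How high is the barrier of this ring closure, when one saddle point seems to carry several numbers?

Begin with which groups sit on the reacting atoms in `COC(=O)[C:2](/[CH:9]=[N:7]/C(OC)OC)=[N+:3]=[N-:1]>>COC(=O)[c:2]1[cH:9][n:7](C(OC)OC)[n:1][n:3]1`. C2 carries the ester group and the diazo unit, with N3 in the middle of that unit and N1 at its end. C2 is also bonded to C9, which bears one hydrogen and is joined by a double bond to N7. N7 carries the dimethoxymethyl group. The one bond that forms as drawn is N7-N1. The triazole on the right has a ring of five atoms.

As drawn, from left to right, this step is a ring closure of an alpha-diazoimine to a 1,2,3-triazole.

Now let us see what someone with only the structures reasoned. The forecaster reasoned that the lone pair on N7 would attack N1. The forecaster argued that the ester group on C2 would leave N1 electrophilic. It expected a rotation about the single bond between C2 and C9 to bring N1 and N7 within bonding distance. It thought that the oxygens of the dimethoxymethyl group would temper the nucleophilicity of N7. The forecaster reasoned that the transition state would come early with a long forming bond. The forecaster expected a downhill step because the product would gain the stabilisation of an aromatic triazole ring. It reasoned that a weak diazo terminus would give way to a normal nitrogen-nitrogen bond, but it was mistaken to call that terminus weak, as N1-N3 is a strong multiple bond.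

A first number needs a convention, so let us fix one.

Unless something else is named, an energy here is an electronic energy at ωB97M-V/def2-TZVP on geometries from B3LYP-D3(BJ)/def2-SVP in the gas phase, and a barrier is counted from the reactant at its lowest located minimum.

The calculation finds a barrier in electronic energy above the reactant at its lowest located minimum at ωB97M-V/def2-TZVP//B3LYP-D3(BJ)/def2-SVP in the gas phase that comes to 9.8 kcal/mol. The blind forecast of 17.0 kcal/mol for the barrier in electronic energy above the reactant at its lowest located minimum at ωB97M-V/def2-TZVP//B3LYP-D3(BJ)/def2-SVP in the gas phase came out 7.2 kcal/mol too high.

Now keep that same saddle point in mind and walk through the kinds of energy, one at a time. Each entry describes one climb, and only the bookkeeping differs.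

Zero-point energy comes first, with a barrier in electronic energy with zero-point energy above the reactant at its lowest located minimum at ωB97M-V/def2-TZVP//B3LYP-D3(BJ)/def2-SVP in the gas phase that comes to 9.7 kcal/mol.

The enthalpy of activation is the enthalpy of the saddle point minus that of the reactant, where each enthalpy is the electronic energy plus the zero-point energy, the thermal energy and the pressure-volume term. For this closure, the enthalpy entry is a barrier in enthalpy above the reactant at its lowest located minimum at ωB97M-V/def2-TZVP//B3LYP-D3(BJ)/def2-SVP in the gas phase that comes to 9.0 kcal/mol.

Free energy is next, and its first entry is a barrier in free energy (harmonic, 1 atm) above the reactant at its lowest located minimum at ωB97M-V/def2-TZVP//B3LYP-D3(BJ)/def2-SVP in the gas phase that comes to 10.4 kcal/mol. The treatment of the low modes enters with a barrier in free energy (low modes after Grimme, 1 atm) above the reactant at its lowest located minimum at ωB97M-V/def2-TZVP//B3LYP-D3(BJ)/def2-SVP in the gas phase that comes to 10.3 kcal/mol. The standard state is the remaining choice, and it offers a barrier in free energy (harmonic, 1 M) above the reactant at its lowest located minimum at ωB97M-V/def2-TZVP//B3LYP-D3(BJ)/def2-SVP in the gas phase that comes to 10.4 kcal/mol and a barrier in free energy (low modes after Grimme, 1 M) above the reactant at its lowest located minimum at ωB97M-V/def2-TZVP//B3LYP-D3(BJ)/def2-SVP in the gas phase that comes to 10.3 kcal/mol.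

Now to where the step leads.

The path ends on a reaction energy of -18.6 kcal/mol in electronic energy between the minima at the two ends of the path at ωB97M-V/def2-TZVP//B3LYP-D3(BJ)/def2-SVP in the gas phase. The same two minima also carry a reaction energy of -14.3 kcal/mol in electronic energy between the minima at the two ends of the path at B3LYP-D3(BJ)/def2-SVP in the gas phase. The step also has a reaction energy of -19.0 kcal/mol in electronic energy between the separate, relaxed molecules of the two sides at ωB97M-V/def2-TZVP//B3LYP-D3(BJ)/def2-SVP in the gas phase. The blind forecast of -38.0 kcal/mol for the reaction energy in electronic energy between the separate, relaxed molecules of the two sides at ωB97M-V/def2-TZVP//B3LYP-D3(BJ)/def2-SVP in the gas phase came out 19.0 kcal/mol too low.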